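`CC(C)/[CH:4]=[S+:7]/[O-:6].C/[CH:1]=[CH:2]/C=O>>CC(C)[C@@H:4]1[S:7][O:6][C@@H:2](C=O)[C@@H:1]1C`

`CC(C)/[CH:4]=[S+:7]/[O-:6].CS(=O)(=O)/[CH:2]=[CH:1]/C>>CC(C)[C@H:4]1[S:7][O:6][C@H:2](S(C)(=O)=O)[C@H:1]1C`

The pair shown is made of two reactions of a single class: from left to right as drawn, a 1,3-dipolar cycloaddition of a sulfine (a thiocarbonyl oxide) to an alkene each time.

One group separates the two drawings: the formyl member has a formyl group on C2, and the methylsulfonyl member has a methylsulfonyl group on that same carbon. On the left-hand side of each reaction stand two molecules. One is the same sulfine in both, with an isopropyl group and a hydrogen on C4, a double bond from C4 to S7, and O6 on S7; S7 carries a formal plus charge and O6 a formal minus charge. The other is an alkene, C1 double-bonded to C2, with a methyl group on C1. On the right-hand side stands one molecule, a neutral ring of five atoms running C4, S7, O6, C2, C1. Two bonds form, C4-C1 and O6-C2. C4-S7 drops to a single bond, and C1-C2 drops to a single bond. The formal charges on S7 and O6 are gone. On both sides the changed group sits directly on C2, an atom whose bonds change: on the left that is an alkene carbon, on the right a ring carbon bonded to O6. The formyl group is attached through its carbon, the methylsulfonyl group through its sulfur.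

What is compared throughout is the reaction energy at B3LYP-D3(BJ)/def2-SVP in the gas phase; for both members the reaction energy is taken between the separate, relaxed molecules of the two sides, right-hand side less left-hand side; two reaction energies within 1.0 kcal/mol of each other are too close to call; otherwise the more negative one is named as the lower; the structures of reactants and products were optimised once, at B3LYP-D3(BJ)/def2-SVP, and their harmonic frequencies come from that level too; in the zero-point-corrected energy each molecule's electronic energy is raised by the zero-point energy of its harmonic vibrations.

In electronic energy the formyl member shows a reaction energy of -38.7 kcal/mol, the methylsulfonyl member one of -48.2 kcal/mol: a difference of 9.5 kcal/mol, and the methylsulfonyl member lies lower.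

In the zero-point-corrected energy the reaction energy of the formyl member is -34.1 kcal/mol and that of the methylsulfonyl member -43.6 kcal/mol: a difference of 9.5 kcal/mol, and the methylsulfonyl member lies lower.

On paper, the methylsulfonyl member's reaction forwards and the formyl member's backwards add up to an exchange, whose energy is the methylsulfonyl member's reaction energy less the formyl member's.

Between electronic energy and the zero-point-corrected energy the shifts in reaction energy are +4.6 kcal/mol for the formyl member, +4.6 kcal/mol for the methylsulfonyl member: the difference stays at -9.5 kcal/mol, the same to the tenth.

From 376 reactions of this class 480 pairs were formed and counted: this change of the kind of energy shifts a reaction energy by 4.8 kcal/mol and the difference within a pair by 0.2 kcal/mol, median sizes; in eight pairs out of ten the difference changes by at most 0.4 kcal/mol; a lower member can be named in electronic energy in 374 pairs: in the zero-point-corrected energy the same member is lower in 360, the other in none, and the call is too close in 14; that count includes this pair.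

For one more pair from the class, carry the difference in electronic energy over unchanged; eight times out of ten the difference in the zero-point-corrected energy lies within 0.4 kcal/mol of that; the lower member stays the lower in 360 of 374 pairs that can be ranked; for a single reaction energy the median shift is 4.8 kcal/mol, two times the difference's 0.2 kcal/mol or more; whether the harmonic treatment is right in itself, these counts do not say.

The rule holds exactly here: the difference is the same to the tenth at both settings; the ranking is the same both times: the methylsulfonyl member lies lower in electronic energy and in the zero-point-corrected energy.

How often such an estimate holds was counted on some computed cases of the class; for further cases it may hold less often.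

Oxidised sulfur needs a larger basis than def2-SVP. On the same geometries the more reliable ωB97M-V/def2-TZVP gives electronic reaction energies of -30.9 kcal/mol for the formyl member and -35.3 kcal/mol for the methylsulfonyl member.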